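`CC[N:1](C)/[CH:2]=[CH:3]\C(N)=O`

What does this step do to N1, C2 and C3, and how far is its barrier corrected? The bonds to be made and changed are N1-C3 and C2-C3, in `CC[N:1](C)/[CH:2]=[CH:3]\C(N)=O>>CC[N@@+:1]1(C)[C@@H:3](C(N)=O)[CH-:2]1`. The class of this step gathers steps that start from one molecule, drawn from a public data set and recomputed at one level, in each of which, as here, a carbon-nitrogen bond forms and a carbon-carbon double bond becomes a single bond. The sorting looks at the changing bonds and at which of them share an atom, at nothing beyond in the molecule; the members hold up to 10 non-hydrogen atoms. The reactant is one open chain. N1 is a neutral nitrogen carrying an ethyl group, a methyl group and C2. C2 bears one hydrogen and is doubly bonded to C3. C3 bears one hydrogen and the primary amide group, whose carbonyl carbon is attached directly to C3. N1 and C3 are unbonded in this structure, linked through C2 alone. The new bond N1-C3 joins them, and C2-C3 drops to a single bond. No bond is drawn as broken. At the saddle point the reacting atoms N1, C2 and C3 form a ring of three atoms. The product is a three-membered ring of N1, C2 and C3. N1 now bears a formal positive charge, with the ethyl and methyl groups on it. C2 bears one hydrogen and a formal negative charge. C3 has become a stereocentre, with its hydrogen and the amide group. The molecule carries no net charge. B3LYP-D3(BJ)/def2-SVP for energies, geometries and harmonic frequencies alike, an ideal gas at 298.15 K and 1 atm; in this class one molecule passes through the saddle point, and barriers count from the minimum at the reactant end of the path. A Gibbs free energy of activation adds to the electronic barrier the changes in zero-point energy, thermal enthalpy and, times minus the temperature, entropy. -0.9 kcal/mol: that is the correction of this step, whose barrier is 86.5 kcal/mol in electronic energy and 85.6 kcal/mol in free energy. The class is counted over 77 steps: their median correction is -1.3 kcal/mol, and four in five of them fall between -2.6 kcal/mol and 0.0 kcal/mol; the step told here lies inside that range. On a further step of the class take 1.3 kcal/mol off the electronic barrier and keep a margin of 1.3 kcal/mol: that held in at least four of five counted steps. Checked on this step itself: 85.2 kcal/mol from the rule, 85.6 kcal/mol from the calculation, a distance of 0.4 kcal/mol, inside the margin.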